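The reaction as drawn is `Clc1cs[c:2]([N:7]=[N+:5]=[N-:1])[n:4]1>>Clc1cs[c:2]2[n:7][n:5][n:1][n:4]12`. The step drawn here, read from left to right, is an azide-tetrazole ring closure. On the left stands `[N-:1]=[N+:5]=[N:7][c:2]1[n:4]c(Cl)cs1`, a five-membered thiazole ring that carries a chlorine atom and an azide group on separate ring carbons. The azide group sits on C2 through N7, and its chain continues through N5 to the terminal N1. N4 is the ring nitrogen beside C2, the chlorine stands on the ring carbon next to N4, and the ring sulfur stands next to C2. The chain is written with formal charges, positive on N5 and negative on N1. On the right stands `Clc1cs[c:2]2[n:7][n:5][n:1][n:4]12`, in which the thiazole ring shares the C2-N4 edge with a new five-membered ring made of C2, N7, N5, N1 and N4. This molecule is drawn with no formal charges. N4-N1 is the one new bond, joining the end of the chain to the ring nitrogen, and the drawing loses none. C2-N7, a single bond in the azide, gains double-bond character. A reaction energy here is the product side's energy less the reactant side's, taken between the reactant and the product, each at its lowest located minimum; in this class one molecule becomes another; geometries, harmonic frequencies and energies are all computed at B3LYP-D3(BJ)/def2-SVP in the gas phase. This step's reaction energy is 10.2 kcal/mol in electronic energy and 11.2 kcal/mol with zero-point energy: a correction of +1.0 kcal/mol. Zero-point energy is what vibrations hold even at absolute zero; no molecule is gained or lost here, so the correction reflects stiffer or softer vibrations, not more or fewer of them. Over 14,077 computed steps of every class in which one molecule becomes another (up to 26 non-hydrogen atoms), the corrections have their median at 0.0 kcal/mol; -0.9 kcal/mol to +1.8 kcal/mol holds four in five; so a step of no known class is estimated by its electronic reaction energy unchanged, with 1.8 kcal/mol as the margin. In this one class 401 steps are counted: median correction +1.0 kcal/mol, four fifths of them between +0.9 kcal/mol and +1.7 kcal/mol; this step lies inside that range. The class's rule gives a further step's reaction energy with zero-point energy as its electronic reaction energy plus 1.0 kcal/mol, give or take 0.7 kcal/mol, as far as that range reaches from the median; neither margin says how accurate a reaction energy is at this level: each measures the spread of the correction. Worked on this step, the rule by the count of molecules keeps 10.2 kcal/mol; computed: 11.2 kcal/mol; 1.0 kcal/mol apart, inside the count's margin of 1.8 kcal/mol. The class's rule on this step: 10.2 kcal/mol plus 1.0 kcal/mol gives 11.2 kcal/mol, which is the computed value to the tenth; on this step the class's rule is the closer of the two.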